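`CC(C)([N:1]=[O:5])[CH2:3][CH2:2][OH:7]`

The bonds change inside a ring of six atoms: N1, C3, C2, O7, H7 and O5. In the reactant `CC(C)([N:1]=[O:5])[CH2:3][CH2:2][OH:7]` four links of this ring are already drawn as bonds, namely C3-C2, C2-O7, O7-H7 and the double bond from N1 to O5. Two contacts are open, the one from O5 to H7 and the one from N1 to C3. The carbon that carries the two methyl groups stands outside the ring and is joined to both N1 and C3.

The products are `CC1(C)[N:1]([OH:5])[CH2:3]1` and `[O:7]=[CH2:2]`. Reading one side against the other gives the list of changes. C3-N1 forms, and with the dimethyl carbon it closes a ring of three atoms. O5-H7 forms, which puts a hydroxyl group on the nitrogen. C2-C3 breaks and O7-H7 breaks, and this sets C2 and O7 free as formaldehyde. C2-O7 rises to a double bond, and N1-O5 drops to a single bond.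

With the changes named, three things are open. Does the path run through an intermediate? Where on it does the transition state lie? And how do the bonds that are made or lost stand against each other there?

A word on the measures is needed here: by bond order is meant the Wiberg bond order in the IAO basis, by charge the IAO charge. For the energies, energies are given in electronic energy at B3LYP-D3(BJ)/def2-SVP in the gas phase, unless something else is named, and a barrier is counted from the minimum at the reactant end of the path.

On the course of the path the calculation gives a plain answer: the path runs in one stage.

Where is the top? According to the calculation, the transition state lies at 53% of the stretch of the path in which the bonds change. On its character, judged by how far the bond changes have come, the transition state is central.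

What does the molecule look like close to that top? The things to watch are the place of H7 between its two oxygen atoms and the two distances at C3, the one to its old neighbour C2 and the one to N1. The calculation gives a point just below the top: 49% into the stretch of the path in which the bonds change, the electronic energy at B3LYP-D3(BJ)/def2-SVP in the gas phase stands at 53.9 kcal/mol above the minimum at the reactant end of the path; C3-N1 is 1.95 Å long (bond order 0.40), O5-H7 is 1.30 Å long (0.32), C2-C3 is 2.15 Å long (0.49), O7-H7 is 1.10 Å long (0.54).

How do the bonds compare at the transition state itself? For the hydrogen transfer, O5-H7 and O7-H7 are about equally far along at the transition state. For the carbon-carbon cleavage set against the new bond to hydrogen, C2-C3 and O5-H7 are about equally far along at the transition state. For the old bond to hydrogen set against the ring closure, O7-H7 and C3-N1 are about equally far along at the transition state.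

How high is the top? The calculation gives a barrier of 55.0 kcal/mol in electronic energy above the minimum at the reactant end of the path at B3LYP-D3(BJ)/def2-SVP in the gas phase. With the second functional on the same geometry it gives a barrier of 60.7 kcal/mol in electronic energy above the minimum at the reactant end of the path at ωB97M-V/def2-TZVP//B3LYP-D3(BJ)/def2-SVP in the gas phase.

What remains is the product end. There the questions are how close N1 and C3 have come in the three-membered ring, and how wide the gaps from formaldehyde to C3 and to H7 have become. The calculation places this point as follows: 98% into the stretch of the path in which the bonds change, the electronic energy at B3LYP-D3(BJ)/def2-SVP in the gas phase stands at 35.8 kcal/mol above the minimum at the reactant end of the path; C3-N1 is 1.59 Å long (bond order 0.88), O5-H7 is 0.98 Å long (0.76), C2-C3 is 2.43 Å long (0.07), O7-H7 is 1.69 Å long (0.10).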